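`c1ccc([N+:4](=[CH2:1])[O-:3])cc1.Fc1cccc([C:5]#[CH:9])c1`

At the saddle point the bonds of this step change in a ring of five atoms, with C1, N4 and O3 from one molecule and C5 and C9 from the other, in the reaction `c1ccc([N+:4](=[CH2:1])[O-:3])cc1.Fc1cccc([C:5]#[CH:9])c1>>Fc1cccc([C:5]2=[CH:9][O:3][N:4](c3ccccc3)[CH2:1]2)c1`. As drawn, from left to right, this step is a 1,3-dipolar cycloaddition of a nitrone to an alkyne. On the left, C1 is a methylene end doubly bonded to N4. N4 also carries a phenyl group and O3, with a formal positive charge on N4 and a formal negative charge on O3. In the second molecule, C5 carries the fluorinated phenyl ring and is triply bonded to C9, which carries a hydrogen. On the right, two bonds form, C1-C5 and O3-C9. C1-N4 drops to a single bond, and C5-C9 drops to a double bond.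

The saddle point and the minima on both sides were optimised at B3LYP-D3(BJ)/def2-SVP in the gas phase, and every other level here is a single point on those geometries. How high is the barrier at the level of the geometry? What number does each other level assign to this same saddle point and to the reaction energy? How far does each barrier lie from the one at the level of the geometry?

Energies now enter the account: unless something else is named, an energy here is an electronic energy at B3LYP-D3(BJ)/def2-SVP in the gas phase and a barrier is counted from the separated molecules. The optimised structures give a barrier of 5.7 kcal/mol above the separated molecules, in electronic energy at B3LYP-D3(BJ)/def2-SVP in the gas phase. A first single point yields a barrier of 12.8 kcal/mol above the separated molecules, in electronic energy at B3LYP/def2-SVP//B3LYP-D3(BJ)/def2-SVP in the gas phase. A change of basis set on the same structures brings a barrier of 9.8 kcal/mol above the separated molecules, in electronic energy at B3LYP-D3(BJ)/def2-TZVP//B3LYP-D3(BJ)/def2-SVP in the gas phase.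

Now the reaction energies, in the same order of levels. The step from the two reactants to the product has a reaction energy that comes to -55.6 kcal/mol between the separate, relaxed molecules of the two sides, in electronic energy at B3LYP-D3(BJ)/def2-SVP in the gas phase. The first single point assigns it a reaction energy that comes to -49.4 kcal/mol between the separate, relaxed molecules of the two sides, in electronic energy at B3LYP/def2-SVP//B3LYP-D3(BJ)/def2-SVP in the gas phase. The second single point assigns it a reaction energy that comes to -47.0 kcal/mol between the separate, relaxed molecules of the two sides, in electronic energy at B3LYP-D3(BJ)/def2-TZVP//B3LYP-D3(BJ)/def2-SVP in the gas phase.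

Each single point can now be set against the level of the geometry, with the barrier as the quantity in question. From B3LYP-D3(BJ)/def2-SVP to B3LYP/def2-SVP//B3LYP-D3(BJ)/def2-SVP the barrier, counted from the separated molecules, rises by 7.1 kcal/mol; both barriers are in electronic energy in the gas phase. For the second single point, from B3LYP-D3(BJ)/def2-SVP to B3LYP-D3(BJ)/def2-TZVP//B3LYP-D3(BJ)/def2-SVP the barrier, counted from the separated molecules, rises by 4.1 kcal/mol; both barriers are in electronic energy in the gas phase.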